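`Br[C:7](=[CH2:6])[CH:9]=[O:3].C1[CH:4]=[CH:5]1`

The ring of atoms in which the bonds change runs through O3, C9, C7, C6, C4 and C5 in this reaction: `Br[C:7](=[CH2:6])[CH:9]=[O:3].C1[CH:4]=[CH:5]1>>Br[C:7]1=[CH:9][O:3][C@@H:5]2C[C@@H:4]2[CH2:6]1`. The step drawn here, read from left to right, is a hetero-Diels-Alder reaction of a heterodiene with an alkene. The heterodiene is `[CH2:6]=[C:7](Br)[CH:9]=[O:3]`, propenal with a bromine atom on C7; its reacting chain consists of the methylene end C6, then C7, the aldehyde carbon C9 and the oxygen O3. The alkene is cyclopropene, `[CH:5]1=[CH:4]C1`, a three-membered ring made up of a methylene group and the double bond C4-C5, and C4 and C5 each carry one hydrogen. The product, `Br[C:7]1=[CH:9][O:3][C@@H:5]2C[C@@H:4]2[CH2:6]1`, is a single molecule in which a six-membered ring is fused to a three-membered ring at C4 and C5. Two bonds are new on this side: C6-C4 joins the methylene end to the alkene, and O3-C5 joins the oxygen to the other alkene carbon. C4-C5 drops to a single bond, as do C6-C7 and C9-O3. C7-C9 rises to a double bond, and the bromine atom on C7 stands at this new double bond.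

Both reaction energies are taken between the separate, relaxed molecules of the two sides, the reactant side's energy being taken off the product side's; the level is B3LYP-D3(BJ)/def2-SVP in the gas phase, for geometries and harmonic frequencies too; in this class two molecules become one; each species counts as an ideal gas at 1 atm, 298.15 K. A correction of +19.2 kcal/mol leads from this step's reaction energy of -58.2 kcal/mol in electronic energy to -39.0 kcal/mol in free energy. +14.4 kcal/mol is the entropy term by itself: two freely moving molecules have become one, which trades translation and rotation for vibration; the rest of the correction, +4.8 kcal/mol, is zero-point energy and thermal enthalpy. Leaving the class aside and counting all 22,021 computed steps in which two molecules become one, none larger than 28 non-hydrogen atoms, the median of the corrections is +18.1 kcal/mol and four in five fall between +16.1 kcal/mol and +19.7 kcal/mol; for a step whose class is not counted, that gives: electronic reaction energy plus 18.1 kcal/mol, margin 2.0 kcal/mol. The margin is too narrow for some kinds of joining, though, whose correction is only about 15 kcal/mol. For the 174 steps counted in this class alone the correction has a median of +19.1 kcal/mol and spans +18.3 kcal/mol to +19.8 kcal/mol in four cases of five; this step's own correction lies inside that range. For a further step of the class: add 19.1 kcal/mol to its electronic reaction energy to obtain the one in free energy; margin 0.8 kcal/mol, as far as that range reaches from the median; it is the correction's spread that the margin measures: how accurate the reaction energy is at this level is another matter. For this step the coarser estimate is -40.1 kcal/mol, the computed value -39.0 kcal/mol: 1.1 kcal/mol away, inside the coarser rule's margin of 2.0 kcal/mol. By the class's median, -58.2 kcal/mol plus 19.1 kcal/mol, the estimate for this step is -39.1 kcal/mol: a gap of 0.1 kcal/mol to the computed -39.0 kcal/mol, inside the class's margin of 0.8 kcal/mol; the nearer estimate is the class's.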